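Which bonds have to be broken and made in `C[C:4]1=[CH:7][CH2:2][S:6](=O)(=O)[CH2:1][CH:5]=[C:9]1C(=O)C(F)(F)F>>C/[C:4]([CH:7]=[CH2:2])=[C:9](\C(=O)C(F)(F)F)[CH:5]=[CH2:1].O=[S:6]=O`?

As drawn, from left to right, this step is a cheletropic loss of sulfur dioxide from a 2,7-dihydrothiepine 1,1-dioxide to a hexa-1,3,5-triene whose middle double bond is cis along the chain. In the triene that forms, the chain runs cis through the middle double bond, so the two other groups on that bond, one of them a methyl group, stand cis to each other; whether the bond is labelled E or Z depends only on the priority ranks of its groups.

What does the reactant hold? It is a seven-membered ring of six carbon atoms and one sulfur atom. S6 bears two oxygen atoms and is bonded to the methylene carbons C1 and C2. From C1 the ring runs through C5 and C9 to C4, then through C7 to C2. C9-C5 and C7-C4 are its two double bonds, and the single bond C4-C9 joins them. C4 carries a methyl group, C9 carries a trifluoroacetyl group, and C5 and C7 each carry one hydrogen.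

Which bonds break? There are two: C2-S6 breaks and C1-S6 breaks. S6 departs with its two oxygen atoms as sulfur dioxide. No two atoms that stand apart in the reactant become bonded.

What happens in the carbon framework? C2-C7 rises to a double bond, and C5-C1 rises to a double bond. C4-C9 also rises to a double bond. C7-C4 drops to a single bond, and C9-C5 drops to a single bond.

What is new in the product? It is an open chain with three double bonds in a row, and C1 and C2 are its methylene ends.

B3LYP-D3(BJ)/def2-SVP, gas phase, for energies, geometries and harmonic frequencies alike; in this class one molecule passes through the saddle point, and both barriers count from the reactant at its lowest located minimum.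

At absolute zero the vibrations still hold energy, the zero-point energy; its change up to the saddle point corrects the electronic barrier.

For this step the calculation gives 22.5 kcal/mol in electronic energy and 19.5 kcal/mol with zero-point energy: its correction is -3.0 kcal/mol.

-2.7 kcal/mol is the median correction over 109 of the class's steps, and -3.0 kcal/mol to -2.5 kcal/mol holds four in five of them; the step told here lies at the lower end of that range.

On a further step of the class take 2.7 kcal/mol off the electronic barrier and keep a margin of 0.3 kcal/mol: that held in at least four of five counted steps.

Applied here the rule yields 19.8 kcal/mol, the calculation 19.5 kcal/mol; that leaves 0.3 kcal/mol, which is inside the margin. On the same geometries the more reliable ωB97M-V/def2-TZVP gives this step an electronic barrier of 39.5 kcal/mol.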